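The forecaster thought of the ester-bearing furan before anything else. Let us write the whole step on the board, so that we all read the same atoms: `COC(=O)[c:6]1o[cH:9][cH:2][cH:7]1.c1coc(C[CH:3]=[O:5])c1>>COC(=O)[C@:6]12O[C@H:9]([CH:2]=[CH:7]1)[O:5][C@@H:3]2Cc1ccco1`.

The step drawn here, read from left to right, is a hetero-Diels-Alder reaction of a diene with a heterodienophile.

Partner A is `COC(=O)[c:6]1[cH:7][cH:2][cH:9]o1`, which bears C2, C6, C7 and C9, and partner B is `[O:5]=[CH:3]Cc1ccco1`, which bears C3 and O5.

We read the drawing slowly. C6 carries the ester group, and C9 is the ring carbon on the other side of the ring oxygen. C3 is the aldehyde carbon, joined to O5 and to the methylene group that links it to the second furan ring. Two bonds form, C6-C3 and C9-O5. Around the ring of partner A, C6-C7 drops to a single bond, C2-C9 drops to a single bond, and C7-C2 rises to a double bond. On partner B, C3-O5 drops to a single bond.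

Now we follow the forecaster, who had only this drawing to go on. The forecaster reasoned that the ester group on C6 would draw electron density out of the ring. It reasoned that this would make a poorer diene toward a carbonyl that should be only mildly electrophilic. The forecaster argued that the ring would have to surrender its stabilisation while the carbonyl would go unactivated. The forecaster concluded that the barrier would carry both costs.

Where on the path would the saddle point sit? The forecaster expected a late transition state, since the bond making should be repaid only once the ring had given up that stabilisation.

And the two forming bonds? The forecaster judged that the aldehyde carbon would be the electrophilic end and that the furan would be the nucleophilic partner. It reasoned that C6-C3 should be the shorter distance and that C9-O5 should be the longer one. The forecaster thought that the ester on C6 would slow that carbon somewhat, so the two distances should stay close.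

With that on the board, we turn to the optimised saddle point and take the carbon-carbon contact. The optimised structure has C6-C3 at 1.91 Å at the transition state. The forecast of 2.10 Å for C6-C3 is 0.19 Å longer than the calculated value.

We move across the ring to the oxygen, where the saddle point has C9-O5 at 1.90 Å. The forecast of 2.22 Å for C9-O5 is 0.32 Å longer than the calculated value.

Beside these two we write the finished bonds, C6-C3 at 1.58 Å at the product end of the path and C9-O5 at 1.45 Å.

How far have the bonds come at the saddle point? Bond orders are Wiberg bond orders in the IAO basis and charges are IAO charges, at B3LYP-D3(BJ)/def2-SVP. The two new bonds show C6-C3 with a bond order of 0.56 at the transition state and C9-O5 with a bond order of 0.43. The ring of partner A has C7-C2 with a bond order of 1.65, C6-C7 with a bond order of 1.17 and C2-C9 with a bond order of 1.20. The carbonyl of partner B has C3-O5 with a bond order of 1.32. C6-C3 stands at 61% of its change in bond order, and C9-O5 stands at 48% of its change in bond order. The two forming bonds have made 54% of their change in bond order on average, and the calculation adds a synchronicity of 0.87 at the transition state. The blind forecast that the transition state would be late does not hold: the transition state is central. Along the path the bonds change in one stage.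

What happens to the charge on the way there? Between the partners, partner A has given up 0.23 e of charge at the transition state, and partner B has taken up 0.23 e of charge at the transition state. For the carbonyl carbon we put two entries side by side, 0.28 e on C3 at the reactant end of the path and 0.14 e on C3 at the transition state. For the aldehyde oxygen the pair is -0.38 e on O5 at the reactant end of the path and -0.46 e on O5 at the transition state. The ring terminus that meets the oxygen has 0.04 e on C9 at the reactant end of the path and 0.20 e on C9 at the transition state. The ring terminus with the ester has 0.10 e on C6 at the reactant end of the path and 0.11 e on C6 at the transition state.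

Next we draw the orbital levels. Partner A has the HOMO of partner A at -6.8 eV at B3LYP-D3(BJ)/def2-SVP and the LUMO of partner A at -1.3 eV at B3LYP-D3(BJ)/def2-SVP. Partner B has the HOMO of partner B at -6.4 eV at B3LYP-D3(BJ)/def2-SVP and the LUMO of partner B at -0.9 eV at B3LYP-D3(BJ)/def2-SVP. Across the pair, the gap from the HOMO of partner A to the LUMO of partner B at B3LYP-D3(BJ)/def2-SVP, 5.8 eV, is larger than the gap from the HOMO of partner B to the LUMO of partner A at B3LYP-D3(BJ)/def2-SVP, 5.1 eV.

That leaves the energies, and we fix our convention before writing any of them: unless something else is named, barriers are counted from the separated molecules and given in electronic energy, in the gas phase, at ωB97M-V/def2-TZVP//B3LYP-D3(BJ)/def2-SVP. Each partner pays to take on its saddle-point geometry, and the electronic distortion energy of partner A at B3LYP-D3(BJ)/def2-SVP in the gas phase, 32.4 kcal/mol, is larger than that of partner B, 20.4 kcal/mol. Against that cost stands an electronic interaction energy of -31.0 kcal/mol between the two distorted partners at the transition state at B3LYP-D3(BJ)/def2-SVP in the gas phase.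

For the step from end to end, the calculation has a reaction energy of 1.7 kcal/mol between the separate, relaxed molecules of the two sides, in electronic energy at ωB97M-V/def2-TZVP//B3LYP-D3(BJ)/def2-SVP in the gas phase.

We come to the climb itself. Next on the board comes a 21.9 kcal/mol barrier above the separated molecules, in electronic energy at B3LYP-D3(BJ)/def2-SVP in the gas phase. Our last entry is a 22.4 kcal/mol barrier above the separated molecules, in electronic energy at ωB97M-V/def2-TZVP//B3LYP-D3(BJ)/def2-SVP in the gas phase. The blind forecast of 32.0 kcal/mol for the barrier in electronic energy above the separated molecules at ωB97M-V/def2-TZVP//B3LYP-D3(BJ)/def2-SVP in the gas phase lies 9.6 kcal/mol over the calculated value.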